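All right, let us start with what stands on the board. In `[CH2:3]=[N+:4](C)[N-:6]C(C)=O` the methylene carbon C3 is double-bonded to N4. N4 carries a methyl group and a formal plus charge, and its neighbour N6 carries an acetyl group and a formal minus charge. The partner is `[CH:1]#[C:7]CC(=O)OC`, a terminal alkyne: C1 bears a hydrogen, and C7 bears a methylene group that leads on to the methyl ester group. With labels, the whole step reads `CC(=O)[N-:6][N+:4](C)=[CH2:3].COC(=O)C[C:7]#[CH:1]>>COC(=O)C[C:7]1=[CH:1][CH2:3][N:4](C)[N:6]1C(C)=O`.

The step drawn here, read from left to right, is a 1,3-dipolar cycloaddition of an azomethine imine to an alkyne.

Two bonds form: C3-C1 and N6-C7. C3-N4 drops to a single bond, and C1-C7 drops from a triple to a double bond. The product `COC(=O)CC1=CCN(C)N1C(C)=O` holds a five-membered ring.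

How high should the climb be? The forecaster reasoned that the acyl group on N6 would delocalize the nitrogen lone pair and lower its nucleophilicity. The forecaster assumed that the alkyne would offer no electronic activation. It expected a further cost from bending the linear triple bond. The forecaster concluded that the barrier would sit toward the top of the range for this kind of step. For the far end of the path, the forecaster reasoned that two new bonds would more than pay for the pi bonding spent, and it expected the product to lie below the reactants.

Now we need a convention. Before we write any energy down, unless something else is named, an energy here is an electronic energy at ωB97M-V/def2-TZVP on geometries from B3LYP-D3(BJ)/def2-SVP in the gas phase and a barrier is counted from the separated molecules. On that footing the saddle point stands at a barrier of 11.7 kcal/mol above the separated molecules, in electronic energy at ωB97M-V/def2-TZVP//B3LYP-D3(BJ)/def2-SVP in the gas phase.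

The blind forecast of 19.0 kcal/mol for the barrier in electronic energy above the separated molecules at ωB97M-V/def2-TZVP//B3LYP-D3(BJ)/def2-SVP in the gas phase turned out 7.3 kcal/mol too high.

Now we walk through the kinds of energy. Zero-point energy is the vibrational energy that a molecule retains even in its lowest vibrational state. Including it, we write a barrier of 13.2 kcal/mol above the separated molecules, in electronic energy with zero-point energy at ωB97M-V/def2-TZVP//B3LYP-D3(BJ)/def2-SVP in the gas phase. Enthalpy comes next, with a barrier of 12.5 kcal/mol above the separated molecules, in enthalpy at ωB97M-V/def2-TZVP//B3LYP-D3(BJ)/def2-SVP in the gas phase. Free energy brings us to a barrier of 27.6 kcal/mol above the separated molecules, in free energy (harmonic, 1 atm) at ωB97M-V/def2-TZVP//B3LYP-D3(BJ)/def2-SVP in the gas phase. Treating the low modes after Grimme, we arrive at a barrier of 27.7 kcal/mol above the separated molecules, in free energy (low modes after Grimme, 1 atm) at ωB97M-V/def2-TZVP//B3LYP-D3(BJ)/def2-SVP in the gas phase. Changing the standard state gives a barrier of 25.8 kcal/mol above the separated molecules, in free energy (harmonic, 1 M) at ωB97M-V/def2-TZVP//B3LYP-D3(BJ)/def2-SVP in the gas phase. The low modes on that standard state give a barrier of 25.8 kcal/mol above the separated molecules, in free energy (low modes after Grimme, 1 M) at ωB97M-V/def2-TZVP//B3LYP-D3(BJ)/def2-SVP in the gas phase.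

Where does the count begin? So far it has begun with the two molecules apart. A second zero is the complex that they form. Taking it, the calculation places a barrier of 18.5 kcal/mol above the complex of the two partners, in electronic energy at ωB97M-V/def2-TZVP//B3LYP-D3(BJ)/def2-SVP in the gas phase. In free energy we write a barrier of 20.4 kcal/mol above the complex of the two partners, in free energy (harmonic, 1 M) at ωB97M-V/def2-TZVP//B3LYP-D3(BJ)/def2-SVP in the gas phase.

Where does the step lead? The path ends with a reaction energy of -53.4 kcal/mol between the minima at the two ends of the path, in electronic energy at ωB97M-V/def2-TZVP//B3LYP-D3(BJ)/def2-SVP in the gas phase. We also note a reaction energy of -51.1 kcal/mol between the minima at the two ends of the path, in electronic energy at B3LYP-D3(BJ)/def2-SVP in the gas phase. The relaxed molecules give a reaction energy of -66.5 kcal/mol between the separate, relaxed molecules of the two sides, in electronic energy at ωB97M-V/def2-TZVP//B3LYP-D3(BJ)/def2-SVP in the gas phase.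

The blind forecast of -45.0 kcal/mol for the reaction energy in electronic energy between the separate, relaxed molecules of the two sides at ωB97M-V/def2-TZVP//B3LYP-D3(BJ)/def2-SVP in the gas phase turned out 21.5 kcal/mol too high.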